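The exam question is this: for the step `C[Se][C@H]1C[C@H:2]2[CH:7]=[CH:5][C@@H:6]1[C:1](=O)[O:3]2>>O=[C:1]=[O:3].C[Se][C@H]1C[CH:2]=[CH:7][CH:5]=[CH:6]1`, how high is the barrier, how long are C6-C1 and C2-O3 at the transition state, and where on the path does that transition state lie?

The forecaster pictured a bridged six-membered ring that would lose its two-atom bridge, while the rest of the ring would unfold into a diene. As drawn, from left to right, this step is a retro-Diels-Alder loss of carbon dioxide from the bicyclic adduct of a 2-pyrone and an alkene.

The drawing fixes the atoms. The six-membered carbocycle of `C[Se][C@H]1C[C@H:2]2[CH:7]=[CH:5][C@@H:6]1[C:1](=O)[O:3]2` runs through C2, C7, C5 and C6 and two further carbons: a methylene and the carbon that bears the methylseleno group. The carbon that carries selenium stands next to C6, and the methylene stands next to C2. The one carbon-carbon double bond of the reactant lies between C7 and C5. The bridge joins C6 to C2 through C1 and O3: C1 is the carbonyl carbon, bound to C6, and O3 is the lactone oxygen, bound to C2. Two sigma bonds break in the step, C6-C1 and C2-O3. In the same step C6-C5 rises to a double bond, C7-C2 rises to a double bond, C5-C7 drops to a single bond, and O3-C1 rises to a double bond. The products are `O=C=O` and `C[Se][C@@H]1C=CC=CC1`. The methyl group and the selenium atom are drawn alike on both sides, and the carbon that bears them stays saturated.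

The forecaster reasoned that the carbon-oxygen bond would break with help from the carbonyl character developing at C1. It judged the carbon-carbon bond to be the stronger of the two. The forecaster expected both bonds to be stretched at the transition state, with the carbon-carbon bond somewhat longer than the carbon-oxygen bond. The forecaster reasoned that the bicyclic framework would offset part of the cost of breaking two bonds. The forecaster expected a central transition state.

The height of the barrier is the next thing to settle. Unless the sentence names something else, read every energy as free energy (low modes after Grimme, 1 atm) at ωB97M-V/def2-TZVP on geometries from B3LYP-D3(BJ)/def2-SVP in the gas phase and every barrier as measured from the minimum at the reactant end of the path. The calculation gives a 33.8 kcal/mol barrier at ωB97M-V/def2-TZVP//B3LYP-D3(BJ)/def2-SVP in the gas phase, in free energy (low modes after Grimme, 1 atm), above the minimum at the reactant end of the path. The blind forecast of 30.0 kcal/mol for the barrier in free energy (low modes after Grimme, 1 atm) above the minimum at the reactant end of the path at ωB97M-V/def2-TZVP//B3LYP-D3(BJ)/def2-SVP in the gas phase lies 3.8 kcal/mol under the calculated value. Across the whole step stands a -14.1 kcal/mol reaction energy at ωB97M-V/def2-TZVP//B3LYP-D3(BJ)/def2-SVP in the gas phase, in free energy (low modes after Grimme, 1 atm), between the minima at the two ends of the path.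

Now the geometry of the saddle point, bond by bond. The carbon-carbon bond of the bridge opens the comparison: C6-C1 starts with a C6-C1 distance of 1.53 Å at the reactant end of the path, and the optimised structure has a C6-C1 distance of 1.77 Å at the transition state. The forecast of 2.25 Å for C6-C1 is 0.48 Å longer than the calculated value. The other breaking bond comes next, with a C2-O3 distance of 1.45 Å at the reactant end of the path set against a C2-O3 distance of 2.16 Å at the transition state. The forecast of 2.15 Å for C2-O3 is 0.01 Å shorter than the calculated value and counts as a hit. The guess that the carbon-carbon bond would be longer than the carbon-oxygen bond at the transition state does not hold.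

Lengths alone leave the electrons unaddressed, and bond orders and charges come in here. The charges are IAO charges and the bond orders are of Wiberg's kind, in the IAO basis, at B3LYP-D3(BJ)/def2-SVP. The two breaking bonds carry a bond order of 0.60 for C6-C1 at the transition state and a bond order of 0.28 for C2-O3. Around the array, the calculation has a bond order of 1.24 for C6-C5, a bond order of 1.42 for C7-C2 and a bond order of 1.49 for O3-C1. The remaining bond of the array shows a bond order of 1.46 for C5-C7. On the bridge, O3 shows a charge of -0.34 e on O3 at the reactant end of the path and a charge of -0.44 e on O3 at the transition state. Its neighbour C1 shows a charge of 0.51 e on C1 at the reactant end of the path and a charge of 0.52 e on C1 at the transition state.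

The last question is where on the path the saddle point lies. C6-C1 has covered 35% of the way to its product bond order, and C2-O3 has covered 69% of the way to its product bond order. The path has a single stage, and along the path C2-O3 changes before C6-C1. The step runs with a synchronicity of 0.68 at the transition state. The two breaking bonds have made 52% of their change in bond order on average at the transition state. The blind forecast that the transition state would be central holds: this is a central transition state.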